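The forecaster's first thought on seeing the structures was that dinitrogen should leave while the furan ring would move across to the nitrogen that stays behind. What exactly is drawn? The reactant is `[N-:1]=[N+:4]=[N:7][C:9](=O)[c:6]1ccoc1`: a five-membered furan ring carries at its atom C6 the carbonyl carbon C9, and C9 bears a chain of three nitrogens, N7, N4 and N1. The products are `[N:1]#[N:4]` and `O=[C:9]=[N:7][c:6]1ccoc1`. The step drawn here, read from left to right, is a Curtius rearrangement. Reading the two sides against each other, C6-N7 forms, C6-C9 breaks and N7-N4 breaks, while C9-N7 gains double-bond character and N4-N1 goes from a double to a triple bond.

Three things have to be known before this step can be judged: how high the barrier stands, how long the changing bonds are at the transition state, and where on the path that transition state lies. None of them can be read off a drawing, so each began as an estimate. The forecaster reasoned that the electron-rich furan ring could stabilise partial positive charge at C6 during the shift, and it expected that this would ease the barrier. Against that, the forecaster expected N7-N4 to need stretching before the migration could gain traction. It thought the loss of delocalisation along the nitrogen chain would also cost energy. The forecaster weighed these effects and judged that they would give a barrier in the middle of what such a step could cost. At the transition state, N7-N4 should be clearly stretched and on its way to breaking. C6-N7 should still be long, with the ring only beginning to bridge. The forecaster concluded that an advanced loss of nitrogen and an incomplete migration would place the transition state near the centre of the path.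

What does the calculation say, and on what terms? Energies are given in free energy (low modes after Grimme, 1 M) at ωB97X-D/def2-TZVP//B3LYP-D3(BJ)/def2-SVP in the gas phase, unless something else is named, and a barrier is counted from the minimum at the reactant end of the path. How much energy separates the two ends of the step? Between them the calculation places a reaction energy of -53.1 kcal/mol in free energy (low modes after Grimme, 1 M) between the minima at the two ends of the path at ωB97X-D/def2-TZVP//B3LYP-D3(BJ)/def2-SVP in the gas phase. That figure leaves the height of the pass still open. The climb to it comes out as a 33.0 kcal/mol barrier in free energy (low modes after Grimme, 1 M) above the minimum at the reactant end of the path at ωB97X-D/def2-TZVP//B3LYP-D3(BJ)/def2-SVP in the gas phase. The blind forecast of 27.0 kcal/mol for the barrier in free energy (low modes after Grimme, 1 M) above the minimum at the reactant end of the path at ωB97X-D/def2-TZVP//B3LYP-D3(BJ)/def2-SVP in the gas phase came out 6.0 kcal/mol too low.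

Is there any stopping place on the way up? The path runs in one stage.

So what does the single saddle point look like? Start with the bond that has to form, whose final value gives the scale: the path closes with a C6-N7 distance of 1.38 Å at the product end of the path. The optimised structure has a C6-N7 distance of 2.10 Å at the transition state. The forecast of 2.10 Å for C6-N7 came out exactly right, which counts as a hit. Now the bond that releases dinitrogen: the path opens with an N7-N4 distance of 1.24 Å at the reactant end of the path, and the saddle structure has an N7-N4 distance of 1.81 Å at the transition state. The forecast of 1.78 Å for N7-N4 came out 0.03 Å too short, which counts as a hit. And what of the bond that the ring must leave? The path opens with a C6-C9 distance of 1.47 Å at the reactant end of the path, and the saddle structure has a C6-C9 distance of 1.53 Å at the transition state.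

Distances on different bonds cannot be compared directly, so a common measure is needed to ask how far each change has gone. Bond orders are Wiberg bond orders in the IAO basis and charges are IAO charges, at B3LYP-D3(BJ)/def2-SVP. The saddle structure carries C6-N7 with a bond order of 0.19 at the transition state, C6-C9 with a bond order of 0.84 and N7-N4 with a bond order of 0.47. It also carries C9-N7 with a bond order of 1.38 and N4-N1 with a bond order of 2.87. Does the charge on the central nitrogen respond as well? The calculation has 0.36 e on N4 at the reactant end of the path, and then 0.14 e on N4 at the transition state.

Each bond's share of its own change is the last thing to ask for. N7-N4 stands at 68% of its change in bond order. C6-N7 stands at 17% of its change in bond order. C6-C9 stands at 19% of its change in bond order. On average the three forming and breaking bonds stand at 35% of their change in bond order. The blind forecast that the transition state would be central does not hold: this is an early transition state.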